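Notes to self on this rearrangement, `CCC(=O)[C@:4](C)([CH2:8][CH:5]=[CH2:2])[CH:9]=[CH2:3]>>CCC(=O)/[C:4](C)=[CH:9]\[CH2:3][CH2:2][CH:5]=[CH2:8]`. Start with what sits where in `CCC(=O)[C@:4](C)([CH2:8][CH:5]=[CH2:2])[CH:9]=[CH2:3]`. C4 carries four carbon groups: a methyl, the propanoyl carbonyl, the vinyl group C9-C3 and the allyl chain that starts at C8. C2 and C3 are both terminal methylene ends. C2-C3 forms and C8-C4 breaks. In the drawn product C4-C9 rises to a double bond next to the carbonyl, and C5-C8 rises to a double bond at the new chain end, while C2-C5 and C3-C9 drop to single bonds. The reacting atoms make a ring of six at the transition state, chair, with the propanoyl carbonyl s-cis to the developing C4-C9 double bond.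

What one would expect from the structures alone: the forecaster reasoned that C4 flattens on the way to the saddle point and that this should ease the packing of its four groups. It reasoned further that the acyl group should spread out the partial radical character at C4. Both effects were expected to put the barrier under that of a plain hexadiene. For the reaction energy, the forecaster argued that the product should profit from a trisubstituted alkene, from conjugation with the carbonyl and from the loss of the quaternary centre. It thought that nothing of like value would be given up, and it expected a clearly exothermic step.

Convention for the energies: what follows is electronic energy at ωB97M-V/def2-TZVP on geometries from B3LYP-D3(BJ)/def2-SVP in the gas phase wherever nothing else is named, with each barrier counted from the reactant at its lowest located minimum. For this saddle point the calculation finds a barrier of 35.9 kcal/mol in electronic energy above the reactant at its lowest located minimum at ωB97M-V/def2-TZVP//B3LYP-D3(BJ)/def2-SVP in the gas phase. On the height of the climb, the blind forecast of 28.5 kcal/mol for the barrier in electronic energy above the reactant at its lowest located minimum at ωB97M-V/def2-TZVP//B3LYP-D3(BJ)/def2-SVP in the gas phase lies 7.4 kcal/mol under the calculated value. The blind forecast of -10.0 kcal/mol for the reaction energy in electronic energy between the separate, relaxed molecules of the two sides at ωB97M-V/def2-TZVP//B3LYP-D3(BJ)/def2-SVP in the gas phase lies 8.3 kcal/mol under the calculated value.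

Now the kinds of energy. With vibrations at their zero-point level counted in, the result is a barrier of 35.2 kcal/mol in electronic energy with zero-point energy above the reactant at its lowest located minimum at ωB97M-V/def2-TZVP//B3LYP-D3(BJ)/def2-SVP in the gas phase. Next comes a barrier of 34.5 kcal/mol in enthalpy above the reactant at its lowest located minimum at ωB97M-V/def2-TZVP//B3LYP-D3(BJ)/def2-SVP in the gas phase. The harmonic treatment yields a barrier of 36.7 kcal/mol in free energy (harmonic, 1 atm) above the reactant at its lowest located minimum at ωB97M-V/def2-TZVP//B3LYP-D3(BJ)/def2-SVP in the gas phase. The treatment after Grimme places each vibration's entropy between that of a harmonic oscillator and that of a free rotor, closer to the rotor the softer the vibration is, while zero-point energy and enthalpy stay harmonic. Done that way, the saddle point has a barrier of 36.2 kcal/mol in free energy (low modes after Grimme, 1 atm) above the reactant at its lowest located minimum at ωB97M-V/def2-TZVP//B3LYP-D3(BJ)/def2-SVP in the gas phase. With the other standard state I get a barrier of 36.7 kcal/mol in free energy (harmonic, 1 M) above the reactant at its lowest located minimum at ωB97M-V/def2-TZVP//B3LYP-D3(BJ)/def2-SVP in the gas phase.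

Then the levels, same geometries throughout: on the geometries optimised at B3LYP-D3(BJ)/def2-SVP, the saddle point's and those of the minima on both sides, the barrier in electronic energy above the reactant at its lowest located minimum in the gas phase comes to 27.5 kcal/mol at B3LYP-D3(BJ)/def2-SVP, 29.9 kcal/mol at PBE0-D3(BJ)/def2-SVP, 30.1 kcal/mol at PBE0-D3(BJ)/def2-TZVP, 36.1 kcal/mol at ωB97X-D/def2-TZVP and 35.9 kcal/mol at ωB97M-V/def2-TZVP. Against the geometry's own level, in electronic energy in the gas phase, the change from B3LYP-D3(BJ)/def2-SVP to PBE0-D3(BJ)/def2-SVP//B3LYP-D3(BJ)/def2-SVP raises the barrier, counted from the reactant at its lowest located minimum, by 2.4 kcal/mol. With the triple-zeta basis, in electronic energy in the gas phase, the change from B3LYP-D3(BJ)/def2-SVP to PBE0-D3(BJ)/def2-TZVP//B3LYP-D3(BJ)/def2-SVP raises the barrier, counted from the reactant at its lowest located minimum, by 2.6 kcal/mol. Finally, in electronic energy in the gas phase, the change from B3LYP-D3(BJ)/def2-SVP to ωB97X-D/def2-TZVP//B3LYP-D3(BJ)/def2-SVP raises the barrier, counted from the reactant at its lowest located minimum, by 8.7 kcal/mol.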